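`[CH2:6]=[CH:9][CH:7]=[CH2:5].C1CC1[CH:8]=[O:2]`

One group is all that separates the two reactions: C6 of the diene carries a hydrogen in `[CH2:6]=[CH:9][CH:7]=[CH2:5]` and a nitro group in `[CH2:5]=[CH:7]/[CH:9]=[CH:6]/[N+](=O)[O-]`, and the aldehyde `[O:2]=[CH:8]C1CC1` is the partner in both. That group does not sit at a distance from the reaction. C6 is itself a reacting atom: C6-C8 forms to the carbonyl carbon, and at the other end of the diene C5-O2 forms to the carbonyl oxygen, closing a ring of six atoms.

What has to be known? Does a group on an atom that gains a bond change the barrier at all, and in which direction? Does it touch only the bond at its own carbon, or the bond at C5 as well? Does the charge on the reacting atoms shift? Does the end of the step move with it?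

Any figure needs its terms stated: unless something else is named, an energy here is an electronic energy at ωB97M-V/def2-TZVP on geometries from B3LYP-D3(BJ)/def2-SVP in the gas phase, and a barrier is counted from the separated molecules. For the barrier itself, from the hydrogen member to the nitro member the barrier in electronic energy above the separated molecules at ωB97M-V/def2-TZVP//B3LYP-D3(BJ)/def2-SVP in the gas phase goes down by 3.5 kcal/mol, from 29.0 kcal/mol to 25.5 kcal/mol. A sceptic asks whether that gap belongs to one method alone, and the geometry's own method gives a second reading: the barrier in electronic energy above the separated molecules at B3LYP-D3(BJ)/def2-SVP in the gas phase for the nitro member, 20.0 kcal/mol, is lower than that for the hydrogen member, 24.4 kcal/mol.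

A barrier says nothing yet about the atoms, and the transition states have to be opened up. One more term is needed for that: bond orders are Wiberg bond orders in the IAO basis and charges are IAO charges, at B3LYP-D3(BJ)/def2-SVP. Where does each transition state stand on the path? The transition state is central in both members.

The group stands on C6. The bond to ask about next is C6-C8, and its length at each saddle point is the thing to know. C6-C8 at the transition state of the nitro member, 2.16 Å, is longer than that bond at the transition state of the hydrogen member, 2.05 Å. A shift at one bond proves nothing about the other. What has happened at C5-O2, at the other end of the diene? C5-O2 at the transition state of the nitro member, 1.89 Å, is shorter than that bond at the transition state of the hydrogen member, 2.00 Å.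

Lengths leave open how the charge is spread. What sits on the atom that bears the group? The charge on C6 at the transition state of the nitro member, -0.14 e, is more positive than that at the transition state of the hydrogen member, -0.29 e. Does the other end of the diene differ too? The charge on C5 at the transition state of the hydrogen member, -0.12 e, is more negative than that at the transition state of the nitro member, -0.09 e. And the oxygen that is taking up a new bond? The charge on O2 at the transition state of the hydrogen member, -0.44 e, is more negative than that at the transition state of the nitro member, -0.41 e. The carbonyl carbon shows 0.17 e on C8 at the transition state of the hydrogen member and 0.19 e on C8 at the transition state of the nitro member.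

Where does the step end? By the computed energies, the reaction energy in electronic energy between the separate, relaxed molecules of the two sides at ωB97M-V/def2-TZVP//B3LYP-D3(BJ)/def2-SVP in the gas phase for the hydrogen member, -24.1 kcal/mol, and that for the nitro member, -24.2 kcal/mol, are about the same.

Does the C6-C8 distance go along with the barrier here?

In this pair the lower barrier in electronic energy above the separated molecules at ωB97M-V/def2-TZVP//B3LYP-D3(BJ)/def2-SVP in the gas phase goes with the longer C6-C8 distance at the transition state.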